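`C[C:5](C)=[N+:6]=[N-:9].CO[C:1](C)=[CH2:7]`

The ring of atoms in which the bonds change has five members at the saddle point, C5, N6, N9, C7 and C1, and they belong to the reaction `C[C:5](C)=[N+:6]=[N-:9].CO[C:1](C)=[CH2:7]>>CO[C@:1]1(C)[C:5](C)(C)[N:6]=[N:9][CH2:7]1`.

Which molecule brings which atoms? The first partner, `C[C:5](C)=[N+:6]=[N-:9]`, brings the chain C5, N6, N9. C5 is a carbon with two methyl groups, joined by a double bond to N6. N6 carries a formal positive charge and is joined by a double bond to N9, the terminal nitrogen, which carries a formal negative charge. The second partner, `[CH2:7]=[C:1](C)OC`, brings C1 and C7. C7 is a methylene end, joined by a double bond to C1, and C1 carries a methoxy group and a methyl group.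

As drawn, from left to right, this step is a 1,3-dipolar cycloaddition of a diazo compound to an alkene.

Which bonds are new? C5-C1 forms and joins the carbon with the two methyl groups to the carbon with the methoxy group. N9-C7 forms and joins the terminal nitrogen to the methylene end. These two bonds are the only new ones, and both arise in the same step.

What happens to the bonds already there? No bond breaks as drawn. C5-N6 drops to a single bond, and C1-C7 drops to a single bond. N6-N9 is drawn as a double bond on both sides of the arrow, and the formal charges on N6 and N9 are absent from the product.

What does the product look like? It is `CO[C@@:1]1(C)[CH2:7][N:9]=[N:6][C:5]1(C)C`, a ring of five atoms with two neighbouring nitrogens. Going round it, C1 is bonded to C5, C5 to N6, N6 to N9, N9 to C7, and C7 to C1.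

Which groups stand at the reacting atoms? C5 keeps its two methyl groups and C1 keeps its methoxy group and its methyl group, so neither end of the new C5-C1 bond carries a hydrogen. C7 carries two hydrogens. N6 and N9 carry no group at all. C1 is drawn as a stereocentre in the product.

How far have C5-C1 and N9-C7 come at the saddle point? The path from the saddle point runs down to both ends, the complex of the two partners on one side and the product on the other.

A bond's progress is the share made of its change in Wiberg bond order from end to end of the path; the energies, electronic, in the gas phase, at B3LYP-D3(BJ)/def2-SVP, count from the complex of the two partners. The barrier comes to 23.0 kcal/mol, the reaction energy to -20.1 kcal/mol. The saddle point in numbers: C5-C1 2.28 Å (bond order 0.34) and N9-C7 2.18 Å (bond order 0.36).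

The 657 steps of its class, computed alike, have a median of 34% for how far the two forming bonds have come at the saddle point, and eight of ten lie between 27% and 39%; here it is 37% on the mean: this step lies inside that span. Cut in two at their median reaction energy, -23.3 kcal/mol, these steps part so: the more downhill half has its saddle points at a median of 32%, the other half at 37%: in this class the bonds have come less far at the saddle points of the more downhill steps; this step is of the less downhill half. Taken class by class, 87 classes computed alike: the classes' saddle points lie at a median of 27% in the third with the most downhill median reaction energies (-107.9 kcal/mol to -31.5 kcal/mol), 39% in the middle third, 51% in the third at the uphill end (-9.5 kcal/mol to +39.7 kcal/mol); this step's class, at -23.3 kcal/mol, belongs to the middle third; for related steps textbooks know this direction, the more downhill the earlier the saddle point, as the Hammond postulate. Within 7 points of the median of this step's class: there lie eight of ten or more of its steps, and so much a next step of the class has to allow for; less far the more downhill that next step is. For steps of this kind the more reliable ωB97M-V/def2-TZVP puts the reaction energy about 8 kcal/mol lower than B3LYP-D3(BJ)/def2-SVP does, which would make it about -28 kcal/mol for this step. At ωB97M-V/def2-TZVP the median reaction energy for this step's class would be about -31 kcal/mol in place of -23.3 kcal/mol.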